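How high is the barrier of this step, and how far does that number depend on the level of theory?

Two bonds have to be made in `Cl[C:3]1=[CH:1][CH:9]=[CH:5]C1.O=C1C=CC(=O)[CH:2]=[C:6]1Br>>O=C1C=CC(=O)[C@H:2]2[C@@H:5]3C[C@@:3](Cl)([CH:1]=[CH:9]3)[C@@:6]12Br`: C3-C6 and C5-C2 are the new bonds. Nothing has to be broken outright: C6-C2 drops to a single bond, C3-C1 and C9-C5 drop to single bonds, and C1-C9 rises to a double bond. As drawn, from left to right, this step is a Diels-Alder reaction. Now read the product off the drawing: C3 keeps its chlorine, C6 keeps its bromine, and the methylene carbon of the five-membered ring ends up as a bridge between C3 and C5.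

At the saddle point the reacting atoms form a ring of six atoms, in the endo arrangement. That saddle point and the minima on both sides were optimised at B3LYP-D3(BJ)/def2-SVP; each other level below is a single point on those geometries.

Two questions are open. How high is the barrier at the geometry's own level? And where does each other level put it?

Here the level is B3LYP-D3(BJ)/def2-SVP in the gas phase, energies are told in electronic energy and a barrier is measured from the separated molecules, save where something else is named. The calculation gives a 4.2 kcal/mol barrier at B3LYP-D3(BJ)/def2-SVP in the gas phase, in electronic energy, above the separated molecules. For the whole step it finds a reaction energy of -23.6 kcal/mol at B3LYP-D3(BJ)/def2-SVP in the gas phase, in electronic energy, between the separate, relaxed molecules of the two sides.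

Let us begin by swapping the basis set alone, which yields a 4.8 kcal/mol barrier at B3LYP-D3(BJ)/6-31G(d)//B3LYP-D3(BJ)/def2-SVP in the gas phase, in electronic energy, above the separated molecules. The whole step then comes to a reaction energy of -23.2 kcal/mol at B3LYP-D3(BJ)/6-31G(d)//B3LYP-D3(BJ)/def2-SVP in the gas phase, in electronic energy, between the separate, relaxed molecules of the two sides. In electronic energy in the gas phase, the change from B3LYP-D3(BJ)/def2-SVP to B3LYP-D3(BJ)/6-31G(d)//B3LYP-D3(BJ)/def2-SVP moves the barrier, counted from the separated molecules, by 0.6 kcal/mol: the two values count as about the same.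

Next, keep the basis set of the geometry's own level and swap the functional, which leads to a 9.0 kcal/mol barrier at ωB97X-D/def2-SVP//B3LYP-D3(BJ)/def2-SVP in the gas phase, in electronic energy, above the separated molecules. Beside it stands a reaction energy of -29.5 kcal/mol at ωB97X-D/def2-SVP//B3LYP-D3(BJ)/def2-SVP in the gas phase, in electronic energy, between the separate, relaxed molecules of the two sides. In electronic energy in the gas phase, the change from B3LYP-D3(BJ)/def2-SVP to ωB97X-D/def2-SVP//B3LYP-D3(BJ)/def2-SVP raises the barrier, counted from the separated molecules, by 4.8 kcal/mol.

Two levels remain, and they share one basis set. The first of them yields a 10.8 kcal/mol barrier at M06-2X/def2-TZVP//B3LYP-D3(BJ)/def2-SVP in the gas phase, in electronic energy, above the separated molecules. With it comes a reaction energy of -22.2 kcal/mol at M06-2X/def2-TZVP//B3LYP-D3(BJ)/def2-SVP in the gas phase, in electronic energy, between the separate, relaxed molecules of the two sides. In electronic energy in the gas phase, the change from B3LYP-D3(BJ)/def2-SVP to M06-2X/def2-TZVP//B3LYP-D3(BJ)/def2-SVP raises the barrier, counted from the separated molecules, by 6.6 kcal/mol.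

The second one yields a 5.0 kcal/mol barrier at PBE0-D3(BJ)/def2-TZVP//B3LYP-D3(BJ)/def2-SVP in the gas phase, in electronic energy, above the separated molecules. For the whole step there is a reaction energy of -26.0 kcal/mol at PBE0-D3(BJ)/def2-TZVP//B3LYP-D3(BJ)/def2-SVP in the gas phase, in electronic energy, between the separate, relaxed molecules of the two sides. In electronic energy in the gas phase, the change from B3LYP-D3(BJ)/def2-SVP to PBE0-D3(BJ)/def2-TZVP//B3LYP-D3(BJ)/def2-SVP moves the barrier, counted from the separated molecules, by 0.8 kcal/mol: the two values count as about the same.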